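As drawn, `C[C@@H:1]1[CH:4]=[C:7](c2ccccn2)[CH2:6][C:5]1=[O:2]` and `C[C@H:1]1[CH:4]=[C:7](C=O)[CH2:6][C:5]1=[O:2]` are five-membered ring ketones that differ in one group. The carbonyl carbon C5 is bonded to C1, which bears the methyl group, and to C6, a methylene carbon. The ring's double bond joins C4 and C7, and the varied group sits on C7: a 2-pyridyl ring in one member, a formyl group in the other. In the step, C1-C5 and C6-C5 break and carbon monoxide leaves. C1-C4 and C7-C6 rise to double bonds and C5-O2 to a triple bond, while C4-C7 drops to a single bond. The group therefore stands on an atom that keeps all its neighbours, right beside C6, which is losing its bond to C5.

From the structures one would expect a planar group on C7 to conjugate with the emerging diene. That stabilization should appear in part at the transition state. The forecaster reasoned that the formyl group would lie coplanar and draw electron density from C6. The 2-pyridyl ring was expected to twist out of plane. The forecaster concluded that the formyl member would have the lower barrier, and it guessed the size of the gap as well.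

The level is ωB97M-V/def2-TZVP//B3LYP-D3(BJ)/def2-SVP in the gas phase and the energies are given in electronic energy, unless something else is named; a barrier is counted from the reactant at its lowest located minimum. The blind forecast that the formyl member would have the lower barrier holds: the barrier in electronic energy above the reactant at its lowest located minimum at ωB97M-V/def2-TZVP//B3LYP-D3(BJ)/def2-SVP in the gas phase for the formyl member, 52.9 kcal/mol, is lower than that for the 2-pyridyl member, 55.0 kcal/mol. On the size of the gap, the blind forecast of 2.0 kcal/mol for the gap by which the formyl member would lie below the other, both barriers taken in electronic energy above the reactant at its lowest located minimum at ωB97M-V/def2-TZVP//B3LYP-D3(BJ)/def2-SVP in the gas phase, came out 0.1 kcal/mol too small, which counts as a hit. In the calculation, the barrier in electronic energy above the reactant at its lowest located minimum at ωB97M-V/def2-TZVP//B3LYP-D3(BJ)/def2-SVP in the gas phase of the 2-pyridyl member lies 2.1 kcal/mol above that of the formyl member.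

Next come the two transition states themselves, taken bond by bond. The charges are IAO charges and the bond orders are of Wiberg's kind, in the IAO basis, at B3LYP-D3(BJ)/def2-SVP. The varied group stands one atom from C6, and attention goes to C6-C5 and its partner C1-C5. At the transition state of the formyl member, C6-C5 is less advanced than C1-C5. How evenly do the two breaking bonds change in each member? The synchronicity at the transition state of the 2-pyridyl member, 0.91, is larger than that at the transition state of the formyl member, 0.79. The two members are about the same in the mean share of their change in bond order that the two breaking bonds have made, the charge on C1 and the charge on C5, all at the transition state. Along the path, the transition state is central in both members. The atom beside the varied group, C6, carries a charge of -0.27 e on C6 at the transition state of the 2-pyridyl member, next to a charge of -0.25 e on C6 at the transition state of the formyl member.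

Where does the step end? The reaction energy in electronic energy between the separate, relaxed molecules of the two sides at ωB97M-V/def2-TZVP//B3LYP-D3(BJ)/def2-SVP in the gas phase for the formyl member, 24.5 kcal/mol, is lower than that for the 2-pyridyl member, 27.2 kcal/mol. A second pair of barriers closes the comparison: the barrier in electronic energy above the reactant at its lowest located minimum at B3LYP-D3(BJ)/def2-SVP in the gas phase for the 2-pyridyl member, 52.0 kcal/mol, is higher than that for the formyl member, 49.6 kcal/mol.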